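`C/[N+:2]([CH2-:8])=[CH:9]\C#N.FC(F)(F)[C:3]#[CH:4]`

Here is the one change for you to look at: the trifluoromethyl group on C3 of the alkyne `[CH:4]#[C:3]C(F)(F)F` is replaced by the methylthio group in `[CH:4]#[C:3]SC`. The partner in both reactions is `[CH2-:8]/[N+:2](C)=[CH:9]/C#N`, with its methylene end C8, its cyano-bearing carbon C9, and N2 between them. Where does the group sit? Directly on a reacting atom. C3 is one end of the alkyne, C8-C3 forms at that end, C9-C4 forms at the other, C4-C3 drops to a double bond, and N2-C9 drops to a single bond. C4, next to the group, carries a hydrogen. The product, `CN1CC(C(F)(F)F)=C[C@H]1C#N` or `CSC1=C[C@H](C#N)N(C)C1`, holds a five-membered ring.

What are you to ask, then? How high is the barrier in each member? Which new bond does the swap touch, the one at C3 or the one at C4? Where does each reaction end?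

Start with the barrier, and with the terms for it: energies are given in electronic energy at ωB97M-V/def2-TZVP//B3LYP-D3(BJ)/def2-SVP in the gas phase, unless something else is named, and a barrier is counted from the separated molecules. In the calculation, going from the trifluoromethyl member to the methylthio member raises the barrier in electronic energy above the separated molecules at ωB97M-V/def2-TZVP//B3LYP-D3(BJ)/def2-SVP in the gas phase by 2.4 kcal/mol, from -3.3 kcal/mol to -0.9 kcal/mol.

For the transition states you need a second convention: bond orders are Wiberg bond orders in the IAO basis, at B3LYP-D3(BJ)/def2-SVP. Begin with C8-C3, the bond to the atom that carries the group. Set side by side, the two members are about the same in the C8-C3 distance, the share of its change in bond order that C9-C4 has made and the share of its change in bond order that C8-C3 has made, all at the transition state. Now turn to C9-C4, the bond at the other end of the alkyne. In the optimised structures, C9-C4 at the transition state of the methylthio member, 2.42 Å, is shorter than that bond at the transition state of the trifluoromethyl member, 2.53 Å.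

How do the two new bonds stand within each member? C8-C3 at the transition state of the trifluoromethyl member, 2.47 Å, is shorter than C9-C4, 2.53 Å, and C9-C4 and C8-C3 are about equally far along at the transition state of the trifluoromethyl member. For the other member, C9-C4 at the transition state of the methylthio member, 2.42 Å, is shorter than C8-C3, 2.46 Å. And where do these structures stand along the path? The transition state is early in both members.

What about the products, then? The calculation finds that the reaction energy in electronic energy between the separate, relaxed molecules of the two sides at ωB97M-V/def2-TZVP//B3LYP-D3(BJ)/def2-SVP in the gas phase for the trifluoromethyl member, -83.9 kcal/mol, is lower than that for the methylthio member, -77.6 kcal/mol.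

One question is left for you. Does the C9-C4 distance at the transition state go along with the barrier here?

In this pair the lower barrier in electronic energy above the separated molecules at ωB97M-V/def2-TZVP//B3LYP-D3(BJ)/def2-SVP in the gas phase goes with the longer C9-C4 distance at the transition state.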